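Which bonds does the step `C[C:1](=[O:5])[N:3](C1OCCO1)[Si:9](C)(C)C>>C/[C:1]([O:5][Si:9](C)(C)C)=[N:3]\C1OCCO1` make and break, and between which labelled atoms? In the reactant `C[C:1](=[O:5])[N:3](C1OCCO1)[Si:9](C)(C)C`, nitrogen N3 carries three groups: the acetyl carbon C1, the silicon Si9 with its three methyl groups, and the carbon of a dioxolane ring that lies between the two ring oxygens. C1 carries a methyl group and the double-bonded oxygen O5. The reactant is an acetamide whose nitrogen bears no hydrogen. The dioxolane ring has five members, three carbons and two oxygens. The step drawn here, read from left to right, is a 1,3-shift of a silyl group from nitrogen to oxygen. The product `C/[C:1](=[N:3]\C1OCCO1)[O:5][Si:9](C)(C)C` is an isomer of the reactant, a silyl imidate. Si9 passes from N3 to O5: the new bond is Si9-O5, and Si9-N3 is lost. C1-O5 drops to a single bond, and N3-C1 rises to a double bond. On the product side, O5 links C1 to Si9 through two single bonds. C1 carries the methyl group, O5 and the double bond to N3, and the only other neighbour of N3 is the dioxolane ring carbon. Reaction energies are differences between the reactant and the product, each at its lowest located minimum; all energies are electronic energies in the gas phase; only the level of the energy changes: the geometries are those of B3LYP-D3(BJ)/def2-SVP. This step's reaction energy reads 0.8 kcal/mol at M06-2X/def2-TZVP and 1.3 kcal/mol at ωB97M-V/def2-TZVP: the reaction energy shifts by +0.5 kcal/mol. In this class, with 198 steps counted, the median shift is +0.9 kcal/mol and eight of ten fall between +0.5 kcal/mol and +1.4 kcal/mol; this step is among those counted and lies at the lower end of that span. On a further step of the class, the estimate of the reaction energy at ωB97M-V/def2-TZVP is the value at M06-2X/def2-TZVP plus 0.9 kcal/mol; the margin is 0.5 kcal/mol (how far the span above reaches from its median); such a margin covers the move from one level to the other and says nothing of the error left at the second. Applied to this step, the rule turns 0.8 kcal/mol into 1.7 kcal/mol (plus 0.9 kcal/mol), against 1.3 kcal/mol at ωB97M-V/def2-TZVP; the difference, 0.4 kcal/mol, is inside the margin.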